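Start with the drawing: `CC[C:6](=[O:7])[C:2](C)=[C:3](C)[CH3:9]>>CC/[C:6]([OH:7])=[C:2](\C)[C:3](C)=[CH2:9]`. C6 is the carbonyl carbon; it carries O7 and an ethyl group. Next to it stands C2, which bears a methyl group and is double-bonded to C3. C3 bears two methyl groups, and one of them is C9, the carbon that holds H9.

Which bonds change? H9-C9 breaks and H9-O7 forms. In the same step C6-O7 drops to a single bond, C2-C6 rises to a double bond, C3-C2 drops to a single bond and C9-C3 rises to a double bond. The step drawn here, read from left to right, is a [1,5] sigmatropic shift of hydrogen from a methyl group, cis to the carbonyl group, to the oxygen of an enone or enal, giving a dienol.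

How hard should this hydrogen move be? The forecaster reasoned that the step had to break a strong carbon-hydrogen bond on what it mistook for an unactivated methyl group, though the C9 methyl is in fact allylic. It thought the new oxygen-hydrogen bond would be only partly formed at that stage. The forecaster argued that oxygen as the acceptor should lower the barrier somewhat. It judged that the methyl hydrogens should be slightly acidic in the polarized enone.

And the energy of the product? The forecaster reasoned that a keto form should lie below its enol because a carbon-oxygen double bond should be worth more than a carbon-carbon double bond. It expected the two conjugated carbon-carbon double bonds of the dienol to recover some of that loss. It expected the reactant to give up the conjugation between carbonyl and alkene. The forecaster concluded that the step would run uphill.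

How high is the saddle point? The setting, unless another is named: electronic energy, ωB97M-V/def2-TZVP//B3LYP-D3(BJ)/def2-SVP, the gas phase, with a barrier measured from the reactant at its lowest located minimum. The calculation finds a barrier that comes to 29.3 kcal/mol above the reactant at its lowest located minimum, in electronic energy at ωB97M-V/def2-TZVP//B3LYP-D3(BJ)/def2-SVP in the gas phase. The blind forecast of 38.0 kcal/mol for the barrier in electronic energy above the reactant at its lowest located minimum at ωB97M-V/def2-TZVP//B3LYP-D3(BJ)/def2-SVP in the gas phase lies 8.7 kcal/mol over the calculated value.

What becomes of that barrier in the other kinds of energy? Zero-point energy is the vibrational energy that a molecule keeps even in its lowest vibrational state. Including that term gives a barrier that comes to 26.3 kcal/mol above the reactant at its lowest located minimum, in electronic energy with zero-point energy at ωB97M-V/def2-TZVP//B3LYP-D3(BJ)/def2-SVP in the gas phase. Enthalpy comes next, with a barrier that comes to 25.8 kcal/mol above the reactant at its lowest located minimum, in enthalpy at ωB97M-V/def2-TZVP//B3LYP-D3(BJ)/def2-SVP in the gas phase. Free energy brings a barrier that comes to 27.5 kcal/mol above the reactant at its lowest located minimum, in free energy (harmonic, 1 atm) at ωB97M-V/def2-TZVP//B3LYP-D3(BJ)/def2-SVP in the gas phase. The low modes after Grimme bring a barrier that comes to 26.9 kcal/mol above the reactant at its lowest located minimum, in free energy (low modes after Grimme, 1 atm) at ωB97M-V/def2-TZVP//B3LYP-D3(BJ)/def2-SVP in the gas phase. The change of standard state leaves a barrier that comes to 27.5 kcal/mol above the reactant at its lowest located minimum, in free energy (harmonic, 1 M) at ωB97M-V/def2-TZVP//B3LYP-D3(BJ)/def2-SVP in the gas phase, and beside it a barrier that comes to 26.9 kcal/mol above the reactant at its lowest located minimum, in free energy (low modes after Grimme, 1 M) at ωB97M-V/def2-TZVP//B3LYP-D3(BJ)/def2-SVP in the gas phase.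

What do other levels give on the same geometries? On the geometries optimised at B3LYP-D3(BJ)/def2-SVP, the saddle point's and those of the minima on both sides, the barrier in electronic energy above the reactant at its lowest located minimum in the gas phase comes to 26.7 kcal/mol at B3LYP-D3(BJ)/def2-SVP, 29.1 kcal/mol at M06-2X/6-311+G(d,p), 29.2 kcal/mol at ωB97X-D/def2-TZVP and 29.3 kcal/mol at ωB97M-V/def2-TZVP. Two shifts can be read against the level that made the geometries. In electronic energy in the gas phase, the change from B3LYP-D3(BJ)/def2-SVP to M06-2X/6-311+G(d,p)//B3LYP-D3(BJ)/def2-SVP raises the barrier, counted from the reactant at its lowest located minimum, by 2.4 kcal/mol. In electronic energy in the gas phase, the change from B3LYP-D3(BJ)/def2-SVP to ωB97X-D/def2-TZVP//B3LYP-D3(BJ)/def2-SVP raises the barrier, counted from the reactant at its lowest located minimum, by 2.5 kcal/mol.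

Where does the step lead? The path ends with a reaction energy of 9.6 kcal/mol between the minima at the two ends of the path, in electronic energy at ωB97M-V/def2-TZVP//B3LYP-D3(BJ)/def2-SVP in the gas phase. The separate minima show a reaction energy of 9.6 kcal/mol between the reactant and the product, each at its lowest located minimum, in electronic energy at ωB97M-V/def2-TZVP//B3LYP-D3(BJ)/def2-SVP in the gas phase. The optimisation level gives a reaction energy of 11.4 kcal/mol between the minima at the two ends of the path, in electronic energy at B3LYP-D3(BJ)/def2-SVP in the gas phase. For this end of the path, the blind forecast of 10.0 kcal/mol for the reaction energy in electronic energy between the reactant and the product, each at its lowest located minimum at ωB97M-V/def2-TZVP//B3LYP-D3(BJ)/def2-SVP in the gas phase lies 0.4 kcal/mol over the calculated value and counts as a hit.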